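The bonds to make in `CC(=O)[N-:9]/[N+:8](C)=[N:4]/C(F)F.FC(F)[C:7]#[CH:3]>>CC(=O)[N:9]1[N:8](C)[N:4](C(F)F)[CH:3]=[C:7]1C(F)F` are N4-C3 and N9-C7: two new bonds, and nothing is drawn as breaking outright. N4-N8 drops to a single bond, and C3-C7 goes from a triple bond to a double bond. N9-N8 is drawn single on both sides, so the drawing alone gives me nothing to note there.

As drawn, from left to right, this step is a 1,3-dipolar cycloaddition of an azimine to an alkyne.

Reading the structures, for my own later use. In `CC(=O)[N-:9]/[N+:8](C)=[N:4]/C(F)F` the chain runs N9, N8, N4. N9 carries the acetyl group and the formal negative charge, N8 carries the methyl group and the formal positive charge, and N4 carries a difluoromethyl group and is double-bonded to N8. In `FC(F)[C:7]#[CH:3]` the triple bond joins C7, which carries the second difluoromethyl group, to C3, which carries the hydrogen. In `CC(=O)[N:9]1[N:8](C)[N:4](C(F)F)[CH:3]=[C:7]1C(F)F` the atoms N9, N8, N4, C3 and C7 make a ring of five atoms, and the formal charges are gone. So each end of the chain ends up bonded to one alkyne carbon: N9 to C7, N4 to C3. Keep the two difluoromethyl groups apart: one sits on N4, the other on C7.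

Now the path, taken from the reactant end. The atoms to watch are N4 with C3 and N9 with C7. Unless something else is named, an energy here is an electronic energy at B3LYP-D3(BJ)/def2-SVP in the gas phase, and a barrier is counted from the complex of the two partners. By bond order is meant the Wiberg bond order in the IAO basis, by charge the IAO charge. In the calculation, at 2% of the stretch of the path in which the bonds change the electronic energy at B3LYP-D3(BJ)/def2-SVP in the gas phase is 7.8 kcal/mol above the complex of the two partners, with N4-C3 at 2.56 Å (bond order 0.06), N9-C7 at 2.67 Å (0.05).

Where on this stretch does the transition state lie? The transition state lies at 43% of the stretch of the path in which the bonds change. Judged by how far the bond changes have come, the transition state is early.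

How high does the saddle point stand? The calculation gives a barrier in electronic energy above the complex of the two partners at B3LYP-D3(BJ)/def2-SVP in the gas phase that comes to 15.0 kcal/mol. Beside it stands a barrier in electronic energy above the complex of the two partners at ωB97M-V/def2-TZVP//B3LYP-D3(BJ)/def2-SVP in the gas phase that comes to 17.5 kcal/mol.

Do N4-C3 and N9-C7 change together, or one after the other? Along the path N4-C3 and N9-C7 change together.

How do the two compare at the saddle point? N4-C3 and N9-C7 are about equally far along at the transition state.

And where on the stretch is each of them halfway? N4-C3 is half changed at 56% of the stretch of the path in which the bonds change, and N9-C7 is half changed at 59% of that stretch.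

Back to N4-C3 and N9-C7. At 97% of the stretch of the path in which the bonds change the electronic energy at B3LYP-D3(BJ)/def2-SVP in the gas phase is 29.7 kcal/mol below the complex of the two partners, with N4-C3 at 1.53 Å (bond order 1.00), N9-C7 at 1.55 Å (0.91). At 97% of that stretch the path is not yet at its end: the energy there lies 31.3 kcal/mol above the minimum at the product end of the path. The step as a whole comes out with a reaction energy of -61.0 kcal/mol in electronic energy between the minima at the two ends of the path at B3LYP-D3(BJ)/def2-SVP in the gas phase.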